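Notes to self on the acid plus diaminoethene ring closure. Start with what is drawn. The acid partner is `C[C:7](O)=[O:5]`: C7 bears a methyl group, a hydroxyl group and the doubly bonded O5. The alkene partner is `N/[CH:4]=[CH:9]\N`: C4 and C9 are joined by a double bond, and each carries one amino group and one hydrogen. The product `C[C:7]1(O)[O:5][CH:9](N)[CH:4]1N` is a ring of four atoms, C7, O5, C9 and C4. Two new bonds are needed: C7-C4 forms and O5-C9 forms. In the drawing, C9-C4 drops to a single bond and C7-O5 drops to a single bond. The reacting atoms form a ring of four atoms at the transition state too.

What would one expect from the structures alone? The forecaster reasoned that the lone pair of the nitrogen on C9 pushes electron density onto C4, so that C4 should be the attacking carbon. It reasoned that C7 would be the site attacked, with the hydroxyl group expected to blunt its appetite for electrons. The carbon-carbon bond was therefore expected to change ahead of the oxygen-carbon bond. The forecaster pictured positive character building on C9 and negative character on O5, and it expected O5 to swing onto C9 only afterwards. The forecaster held that the descent would pass through a charge-separated region, so the path should run in two stages over a single barrier. On the height, the forecaster argued that a weak electrophile and a small ring made from neutral partners should cost energy, while the nucleophilic alkene should take some of that cost back. The forecaster judged that a saddle point with one bond partly made and the other untouched would be central.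

Conventions before any number: charges are IAO charges and bond orders are Wiberg bond orders in the IAO basis. Also, energies are given in electronic energy at B3LYP-D3(BJ)/def2-SVP in the gas phase, unless something else is named, and a barrier is counted from the complex of the two partners.

Now walk the path from the reactant end, watching the two new contacts on the way up: at 25% of the stretch of the path in which the bonds change the electronic energy at B3LYP-D3(BJ)/def2-SVP in the gas phase is 37.2 kcal/mol above the complex of the two partners, with C7-C4 at 1.95 Å (bond order 0.36), O5-C9 at 2.49 Å (0.05). Where is the top? The calculation puts it so that the transition state comes at 43% of the stretch of the path in which the bonds change, and there C7-C4 is further along than O5-C9 at the transition state. On the position: the blind forecast that the transition state would be central holds: judged by how far the bond changes have come, the transition state is central.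

The calculation gives a barrier of 45.2 kcal/mol in electronic energy above the complex of the two partners at B3LYP-D3(BJ)/def2-SVP in the gas phase. Beside it stands a barrier of 42.7 kcal/mol in electronic energy above the complex of the two partners at ωB97M-V/def2-TZVP//B3LYP-D3(BJ)/def2-SVP in the gas phase. On the height: the blind forecast of 29.0 kcal/mol for the barrier in electronic energy above the complex of the two partners at B3LYP-D3(BJ)/def2-SVP in the gas phase came out 16.2 kcal/mol too low.

Past the top, the thing to watch is the contact between O5 and C9: at 74% of the stretch of the path in which the bonds change the electronic energy at B3LYP-D3(BJ)/def2-SVP in the gas phase is 35.9 kcal/mol above the complex of the two partners, with C7-C4 at 1.55 Å (bond order 0.92), O5-C9 at 1.93 Å (0.54).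

On the sequence: the blind forecast that C7-C4 would change before O5-C9 along the path holds: along the path O5-C9 lags behind C7-C4. On how the path is divided: the forecast that the path would run in two stages does not hold: along the path the bonds change in one stage.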